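A: The bonds at stake can be read off `c1c(c(OC)c(cc1C(=C)c1ccc([c:2]([O-:7])c1NC(C)=O)OC)OC)OC.C[CH2:6][Br:9]>>c1(c(ccc([c:2]1[O:7][CH2:6]C)OC)C(c1cc(c(OC)c(c1)OC)OC)=C)NC(C)=O.[Br-:9]`: O7-C6 forms and C6-Br9 breaks.

A: As drawn, the step is a halide displacement at carbon by an aryloxide.

B: What sits on the reacting atoms?

A: O7 bears the formal negative charge and is bonded to the ring carbon C2. One ring neighbour of C2 carries a methoxy group, and the other carries the nitrogen of an acetamide group. Next to that nitrogen-bearing carbon stands the ring carbon that holds the alkene, and the inner alkene carbon also bears a second ring with three methoxy groups. C6 is a methylene carbon with a methyl group and Br9 on it.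

B: And in the product?

A: There O7 is bonded to both C2 and C6, and Br9 stands alone as bromide.

B: Then the geometry comes next. How long are the two bonds in each picture?

A: The reactant side has C6-Br9 of length 1.98 Å at the path's start. The saddle point shows an O7-C6 distance of 2.05 Å and C6-Br9 at 2.47 Å at the transition state. The product side has O7-C6 measuring 1.46 Å at the path's end.

B: Those are lengths. What of the bonding at the saddle point?

A: For the bonding, GFN2-xTB yielded the Wiberg bond orders and the charges. The computation shows O7-C6 with a bond order of 0.32 in the transition state and C6-Br9 with a bond order of 0.50.

B: And the bond from O7 into the ring, at that same saddle point?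

A: Here we have C2-O7 with a bond order of 1.29.

B: Which partner gives electrons, the substrate or the bromoethane?

A: The substrate has given up charge at the transition state, and the bromoethane has taken up charge at the transition state.

B: That leaves the energy. How high is this step?

A: For the energy, barriers start from the complex of both partners, as gas-phase free energy (298 K and 1 atm, Grimme's treatment of low modes), unless said otherwise. A neural network potential named OrbMol v2 gave both geometries and energies. The step faces a barrier of 16.4 kcal/mol. The path started from one initial conformer. The potential approximates ωB97M-V in def2-TZVPD.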